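`CN(O)[C:1](O)([O:6][CH3:7])[O:5]C`

Start with what is drawn around C1: four single bonds to heteroatoms, namely a hydroxyl oxygen, a nitrogen that itself bears a methyl group and a hydroxyl group, and two methoxy oxygens, O5 and O6. O5 carries a methyl group of its own, and the methyl carbon on O6 is C7. The step as drawn: `CN(O)[C:1](O)([O:6][CH3:7])[O:5]C>>CN(O)[C:1](O)=[O:6].C[O:5][CH3:7]`. A carbon-oxygen bond forms, two carbon-oxygen bonds break and a carbon-oxygen single bond becomes a double bond: this pattern the step shares with the other members of its class, steps that start from one molecule, all from two public data sets, all recomputed at one level. Membership goes by the changing bonds and by which of them share an atom, not by what else the molecule bears; the largest member has 10 non-hydrogen atoms.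

The reactant is a single open-chain molecule, and two molecules stand on the product side. C7 changes partner: the C7-O6 bond breaks and the new bond C7-O5 forms. At C1, the O5-C1 bond breaks and C1-O6 rises to a double bond. At the saddle point C1, O5, C7 and O6 form a ring of four atoms. New on the product side are dimethyl ether, where O5 bears its own methyl group and C7, and a carbamic acid, where C1 bears O6 as a carbonyl oxygen beside the hydroxyl group and the nitrogen.

B3LYP-D3(BJ)/def2-SVP, gas phase, for energies, geometries and harmonic frequencies alike; in this class one molecule passes through the saddle point, and both barriers count from the minimum at the reactant end of the path. To the electronic barrier is added the change in zero-point energy, the energy that a molecule's vibrations keep even at absolute zero. This step's barrier is 74.0 kcal/mol in electronic energy and 71.0 kcal/mol with zero-point energy: a correction of -3.0 kcal/mol. In the 110 steps counted for this class the median correction is -2.7 kcal/mol, four in five from -3.4 kcal/mol to -1.6 kcal/mol; this step's correction lies inside that range. To estimate a further step of this class, take 2.7 kcal/mol off its electronic barrier and expect to be within 1.1 kcal/mol, as for at least four in five counted steps. Here: 74.0 kcal/mol less 2.7 kcal/mol leaves 71.3 kcal/mol, against 71.0 kcal/mol computed: 0.3 kcal/mol apart, inside the margin.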